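In `CC[C:6](C)=[N+:9]=[N-:5].O=[N+]([O-])[CH:8]=[CH2:1]>>CC[C@:6]1(C)[N:9]=[N:5][CH2:1][C@@H:8]1[N+](=O)[O-]`, the bonds to be made are C6-C8 and N5-C1, and C6-N9 and C8-C1 each drop to a single bond. The step drawn here, read from left to right, is a 1,3-dipolar cycloaddition of a diazo compound to an alkene.

What does the diazo compound bring to the reaction? In `CC[C:6](C)=[N+:9]=[N-:5]`, C6 carries a methyl group and an ethyl group and stands in a double bond to N9. N9 bears a formal positive charge and stands in a double bond to the terminal atom N5, which bears a formal negative charge. The chain of C6, N9 and N5 is the part of this molecule that reacts, and the methyl and ethyl groups stay on C6 throughout.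

What does the alkene bring? In `O=[N+]([O-])[CH:8]=[CH2:1]`, C8 and C1 are joined by a double bond. C8 carries the nitro group and one hydrogen, and C1 is a methylene end with two hydrogens.

Which end meets which? C6 meets C8, the carbon with the nitro group, and the terminal nitrogen N5 meets the methylene end C1. The two substituted carbons therefore become neighbours.

What is new in `CC[C@:6]1(C)[N:9]=[N:5][CH2:1][C@@H:8]1[N+](=O)[O-]`? C6-C8 and N5-C1 close a ring of five atoms: C6, N9, N5, C1 and C8. C6 now bears the methyl group, the ethyl group, N9 and C8, and it is a stereocentre. C8 bears the nitro group, one hydrogen, C6 and C1, and it is also a stereocentre. C1 is a ring methylene bonded to N5. N9-N5 is drawn as a double bond on both sides of the arrow, and N9 and N5 carry no formal charge in the ring.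

Gas phase, electronic energies, barriers from the complex of the two partners; the geometries come from B3LYP-D3(BJ)/def2-SVP. A complex of the two molecules lies 10.8 kcal/mol below them at B3LYP-D3(BJ)/def2-SVP, and the saddle point 1.0 kcal/mol below them: counted from the separated molecules the barrier would be negative, so the barriers here count from the complex. The depth of the complex is no sharp number here: in a double-zeta basis close partners borrow each other's basis functions, and that lowers both the complex and the transition state by a few kcal/mol against the separated molecules.

This step's barrier reads 9.8 kcal/mol at B3LYP-D3(BJ)/def2-SVP and 10.3 kcal/mol at ωB97M-V/def2-TZVP, a move by +0.5 kcal/mol. Eight of ten of the 674 steps of its class computed alike show a move between +1.0 kcal/mol and +3.0 kcal/mol, with a median of +2.0 kcal/mol: this step lies under the lower end of that span. What to allow for on a next step of this class computed alike: 1.0 kcal/mol around the barrier at B3LYP-D3(BJ)/def2-SVP with the class's median added, as in eight of ten or more of these steps. For this step the sum did not come within the allowance: 11.8 kcal/mol, 1.5 kcal/mol from its barrier at ωB97M-V/def2-TZVP; with nothing added the two barriers lie 0.5 kcal/mol apart; this step is one of the 674 steps counted.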